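Which groups sit at the reacting atoms of `COC(=O)[CH:2]=[N+:6]=[N-:5].N#CC[N:7]=[CH2:4]>>COC(=O)[C@@H:2]1[N:6]=[N:5][N:7](CC#N)[CH2:4]1`? On the diazo side, C2 carries a methyl ester group and one hydrogen and is double-bonded to N6, the central nitrogen, which bears the formal positive charge. The terminal nitrogen, N5, bears the formal negative charge. On the imine side, C4 is a methylene end, double-bonded to N7, and N7 carries a cyanomethyl group.

As drawn, from left to right, this step is a 1,3-dipolar cycloaddition of a diazo compound to an imine.

Which bonds change between these atoms? Two bonds form: C2-C4 joins the diazo carbon to the methylene end, and N5-N7 joins the terminal nitrogen to the imine nitrogen. C2-N6 drops to a single bond, and C4-N7 drops to a single bond.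

What is new in the product? It has a five-membered ring and carries neither formal charge. C2 is now a stereocentre, bonded to the ester group, its hydrogen, N6 and C4. N7 now bears three single bonds, to N5, C4 and the cyanomethyl group.

Measured from the separated molecules, the two barriers share one level, B3LYP-D3(BJ)/def2-SVP in the gas phase, which also gave geometries and harmonic frequencies; in this class two molecules meet at the saddle point. The zero-point energy is the vibrational energy left at absolute zero; the saddle point's share less the starting point's is added to the electronic barrier. With zero-point energy the barrier of this step reads 15.4 kcal/mol, in electronic energy 13.8 kcal/mol: they differ by the correction, +1.6 kcal/mol. Among 67 steps of this class the correction runs from +1.3 kcal/mol to +2.1 kcal/mol in four cases of five, with +1.7 kcal/mol as its median; the step told here lies inside that range. For a further step of the class: its electronic barrier plus 1.7 kcal/mol, margin 0.4 kcal/mol: enough in at least four of five counted steps. Checked on this step itself: 15.5 kcal/mol from the rule, 15.4 kcal/mol from the calculation, a distance of 0.1 kcal/mol, inside the margin.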